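`CS/[CH:9]=[CH:4]/[CH:6]=[CH2:2].CO/[CH:8]=[CH:7]/C=O`

Start with what sits on the carbons that have to react. In the chain of C2, C6, C4 and C9, the methylthio group stands on C9, while C2 is a bare methylene end. In the other molecule, the methoxy group stands on C8 and the formyl group on C7, and each carbon of that double bond carries one substituent and one hydrogen. The reaction as drawn is `CS/[CH:9]=[CH:4]/[CH:6]=[CH2:2].CO/[CH:8]=[CH:7]/C=O>>CO[C@@H:8]1[C@@H:9](SC)[CH:4]=[CH:6][CH2:2][C@H:7]1C=O`.

As drawn, from left to right, this step is a Diels-Alder reaction.

C2 joins C7 and C9 joins C8, and these two new bonds close a six-membered ring with the formyl, methoxy and methylthio groups on three neighbouring carbons. C2-C6 and C4-C9 drop to single bonds, C6-C4 rises to a double bond, and C7-C8 drops to a single bond.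

The saddle point of this step has a ring of six reacting atoms and is endo, with the formyl group as the reference group. It was optimised at B3LYP-D3(BJ)/def2-SVP, along with the minima on both sides, and every other level here is a single point on those structures. How high is the barrier at the level of those geometries? What do the other levels give for the same saddle point? How far does each one stand from the geometry's own value?

What follows is electronic energy at B3LYP-D3(BJ)/def2-SVP in the gas phase, with each barrier counted from the separated molecules, wherever nothing else is named. For this saddle point the calculation gives a 15.7 kcal/mol barrier in electronic energy above the separated molecules at B3LYP-D3(BJ)/def2-SVP in the gas phase. The single points begin with a 29.5 kcal/mol barrier in electronic energy above the separated molecules at B3LYP/6-31G(d)//B3LYP-D3(BJ)/def2-SVP in the gas phase. The next one brings a 15.9 kcal/mol barrier in electronic energy above the separated molecules at B3LYP-D3(BJ)/6-31G(d)//B3LYP-D3(BJ)/def2-SVP in the gas phase. Then comes a 22.0 kcal/mol barrier in electronic energy above the separated molecules at B3LYP-D3(BJ)/def2-TZVP//B3LYP-D3(BJ)/def2-SVP in the gas phase. Another level yields a 23.1 kcal/mol barrier in electronic energy above the separated molecules at ωB97M-V/def2-TZVP//B3LYP-D3(BJ)/def2-SVP in the gas phase. The set closes with a 23.4 kcal/mol barrier in electronic energy above the separated molecules at ωB97X-D/6-311+G(d,p)//B3LYP-D3(BJ)/def2-SVP in the gas phase.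

Now the whole step, from the two open-chain molecules to the ring. At the geometry's own level the step comes out with a reaction energy of -34.7 kcal/mol in electronic energy between the separate, relaxed molecules of the two sides at B3LYP-D3(BJ)/def2-SVP in the gas phase. In the same order as before, the single points start with a reaction energy of -21.3 kcal/mol in electronic energy between the separate, relaxed molecules of the two sides at B3LYP/6-31G(d)//B3LYP-D3(BJ)/def2-SVP in the gas phase. Next stands a reaction energy of -34.1 kcal/mol in electronic energy between the separate, relaxed molecules of the two sides at B3LYP-D3(BJ)/6-31G(d)//B3LYP-D3(BJ)/def2-SVP in the gas phase. After that the calculation has a reaction energy of -25.0 kcal/mol in electronic energy between the separate, relaxed molecules of the two sides at B3LYP-D3(BJ)/def2-TZVP//B3LYP-D3(BJ)/def2-SVP in the gas phase. The fifth value is a reaction energy of -35.8 kcal/mol in electronic energy between the separate, relaxed molecules of the two sides at ωB97M-V/def2-TZVP//B3LYP-D3(BJ)/def2-SVP in the gas phase. The sixth is a reaction energy of -35.7 kcal/mol in electronic energy between the separate, relaxed molecules of the two sides at ωB97X-D/6-311+G(d,p)//B3LYP-D3(BJ)/def2-SVP in the gas phase.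

Back to the barrier, and to the distance of each level from the level of the geometries. Taking the levels in the same order, with B3LYP-D3(BJ)/def2-SVP as the reference, B3LYP/6-31G(d)//B3LYP-D3(BJ)/def2-SVP gives a barrier, counted from the separated molecules, that is 13.8 kcal/mol higher, in electronic energy in the gas phase. For the next one, with B3LYP-D3(BJ)/def2-SVP as the reference, B3LYP-D3(BJ)/6-31G(d)//B3LYP-D3(BJ)/def2-SVP moves the barrier, counted from the separated molecules, by no more than 0.2 kcal/mol, in electronic energy in the gas phase: the two values count as about the same. Moving on, with B3LYP-D3(BJ)/def2-SVP as the reference, B3LYP-D3(BJ)/def2-TZVP//B3LYP-D3(BJ)/def2-SVP gives a barrier, counted from the separated molecules, that is 6.3 kcal/mol higher, in electronic energy in the gas phase. Then, with B3LYP-D3(BJ)/def2-SVP as the reference, ωB97M-V/def2-TZVP//B3LYP-D3(BJ)/def2-SVP gives a barrier, counted from the separated molecules, that is 7.4 kcal/mol higher, in electronic energy in the gas phase. Finally, with B3LYP-D3(BJ)/def2-SVP as the reference, ωB97X-D/6-311+G(d,p)//B3LYP-D3(BJ)/def2-SVP gives a barrier, counted from the separated molecules, that is 7.7 kcal/mol higher, in electronic energy in the gas phase.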